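`c1cc[n:8]c(C2CC2)c1.[CH2:9]1[O:6][O:1]1`

What sits at the reacting atoms? N8 is a pyridine nitrogen with no substituent of its own, and a cyclopropyl group stands on the ring carbon next to it. The other partner is a three-membered ring of C9, O6 and O1, with O6 and O1 bonded to each other. As drawn, the step is `c1cc[n:8]c(C2CC2)c1.[CH2:9]1[O:6][O:1]1>>c1cc[n+:8]([O-:6])c(C2CC2)c1.[CH2:9]=[O:1]`. The step drawn here, read from left to right, is an oxidation of a pyridine at nitrogen to its N-oxide by a dioxirane. What must change? N8-O6 forms, O6-O1 breaks and O6-C9 breaks, and O1-C9 rises to a double bond. N8 ends with a positive formal charge and O6 with a negative one.

What should such a change cost? From the structures one would expect the O6-O1 bond to be weak, and the forecaster reasoned that little should be paid to begin its cleavage. The forecaster thought the lone pair of N8 should be a reasonably good nucleophile. The forecaster judged that the cyclopropyl group should help and hinder about equally. And what should the whole step release? The forecaster reasoned that two weak bonds should give way to a strong carbonyl bond and a dative nitrogen-oxygen bond. Opening the ring should add to the gain.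

Before any height can be quoted, its terms have to be fixed: what follows is electronic energy at ωB97M-V/def2-TZVP on geometries from B3LYP-D3(BJ)/def2-SVP in the gas phase, with each barrier counted from the separated molecules, wherever nothing else is named. The calculation gives a barrier of 20.2 kcal/mol in electronic energy above the separated molecules at ωB97M-V/def2-TZVP//B3LYP-D3(BJ)/def2-SVP in the gas phase. On the height of this saddle point, the blind forecast of 10.0 kcal/mol for the barrier in electronic energy above the separated molecules at ωB97M-V/def2-TZVP//B3LYP-D3(BJ)/def2-SVP in the gas phase lies 10.2 kcal/mol under the calculated value.

But is that the only honest starting point? The two partners also form a complex, and the count can begin there. Taken from that complex, the same saddle point carries a barrier of 22.9 kcal/mol in electronic energy above the complex of the two partners at ωB97M-V/def2-TZVP//B3LYP-D3(BJ)/def2-SVP in the gas phase. And how do the two starting points compare on the geometries' own footing? Counted from the complex of the two partners the barrier in electronic energy at B3LYP-D3(BJ)/def2-SVP in the gas phase is 4.5 kcal/mol higher than counted from the separated molecules. The depth of the complex is no sharp number here: in a double-zeta basis close partners borrow each other's basis functions, and that lowers both the complex and the transition state by a few kcal/mol against the separated molecules.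

Next question: how much of the height belongs to the method? One set of structures, the saddle point and the minima on both sides as optimised at B3LYP-D3(BJ)/def2-SVP, gives a barrier in electronic energy above the separated molecules in the gas phase of 9.4 kcal/mol at B3LYP-D3(BJ)/def2-SVP, 23.6 kcal/mol at M06-2X/def2-TZVP, 13.9 kcal/mol at PBE0-D3(BJ)/def2-TZVP, 18.5 kcal/mol at ωB97X-D/def2-TZVP and 20.2 kcal/mol at ωB97M-V/def2-TZVP. What does each change amount to, measured from the geometries' own method? From B3LYP-D3(BJ)/def2-SVP to PBE0-D3(BJ)/def2-TZVP//B3LYP-D3(BJ)/def2-SVP the barrier, counted from the separated molecules, rises by 4.5 kcal/mol; both barriers are in electronic energy in the gas phase. In the same way, from B3LYP-D3(BJ)/def2-SVP to ωB97X-D/def2-TZVP//B3LYP-D3(BJ)/def2-SVP the barrier, counted from the separated molecules, rises by 9.1 kcal/mol; both barriers are in electronic energy in the gas phase. The last comparison is this one: from B3LYP-D3(BJ)/def2-SVP to M06-2X/def2-TZVP//B3LYP-D3(BJ)/def2-SVP the barrier, counted from the separated molecules, rises by 14.2 kcal/mol; both barriers are in electronic energy in the gas phase.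

What changes once a continuum surrounds the molecules? The barrier, counted from the separated molecules, falls by 8.6 kcal/mol on the way from the gas phase into a conductor-like polarizable continuum model of acetonitrile, at B3LYP-D3(BJ)/def2-SVP, in electronic energy. Next comes the other model of that solvent: the barrier, counted from the separated molecules, falls by 5.9 kcal/mol on the way from the gas phase into the SMD (solvation model based on density) continuum model of acetonitrile, at B3LYP-D3(BJ)/def2-SVP, in electronic energy. Then a second solvent enters: the barrier, counted from the separated molecules, falls by 4.4 kcal/mol on the way from the gas phase into a conductor-like polarizable continuum model of toluene, at B3LYP-D3(BJ)/def2-SVP, in electronic energy. With its other model, the barrier, counted from the separated molecules, falls by 2.9 kcal/mol on the way from the gas phase into the SMD (solvation model based on density) continuum model of toluene, at B3LYP-D3(BJ)/def2-SVP, in electronic energy.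

Where, then, does the step lead? The path shows a -29.8 kcal/mol reaction energy in electronic energy between the minima at the two ends of the path at ωB97M-V/def2-TZVP//B3LYP-D3(BJ)/def2-SVP in the gas phase. The same minima carry a -36.8 kcal/mol reaction energy in electronic energy between the minima at the two ends of the path at B3LYP-D3(BJ)/def2-SVP in the gas phase. The separated molecules show a -25.7 kcal/mol reaction energy in electronic energy between the separate, relaxed molecules of the two sides at ωB97M-V/def2-TZVP//B3LYP-D3(BJ)/def2-SVP in the gas phase. On this overall energy, the blind forecast of -62.0 kcal/mol for the reaction energy in electronic energy between the separate, relaxed molecules of the two sides at ωB97M-V/def2-TZVP//B3LYP-D3(BJ)/def2-SVP in the gas phase lies 36.3 kcal/mol under the calculated value.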